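`CC(C)(C)[CH2:9]/[CH:5]=[CH:1]\[CH:7]=[CH:10]/[C:6](Cl)=[CH2:3]`

H9-C3 forms and H9-C9 breaks, read off this drawing: `CC(C)(C)[CH2:9]/[CH:5]=[CH:1]\[CH:7]=[CH:10]/[C:6](Cl)=[CH2:3]>>CC(C)(C)/[CH:9]=[CH:5]/[CH:1]=[CH:7]\[CH:10]=[C:6](\Cl)[CH3:3]`.

The step drawn here, read from left to right, is a [1,7]-sigmatropic hydrogen shift.

The reactant `[CH2:3]=[C:6](Cl)/[CH:10]=[CH:7]\[CH:1]=[CH:5]/[CH2:9]C(C)(C)C` is an open chain of seven carbons, running C9, C5, C1, C7, C10, C6, C3, and it is a triene with its double bonds drawn at C5-C1, C7-C10 and C6-C3. C9 is the saturated end of the chain. It carries two hydrogens, one of them H9, and a tert-butyl group. C5, C1, C7 and C10 each carry one hydrogen, and the C5-C1 and C7-C10 double bonds are both drawn cis. C6 carries the chlorine and no hydrogen. C3 is a methylene end with two hydrogens.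

H9 is bonded to C9 at one end of the chain, and H9-C3 forms at the other end as H9-C9 breaks. Along the chain, C9-C5 rises to a double bond, C1-C7 rises to a double bond and C10-C6 rises to a double bond. C5-C1, C7-C10 and C6-C3 each drop to a single bond. The tert-butyl group stays on C9 and the chlorine stays on C6.

In the product `[CH3:3]\[C:6](Cl)=[CH:10]/[CH:7]=[CH:1]\[CH:5]=[CH:9]\C(C)(C)C`, C3 is a methyl group that holds the former H9, and C9 bears one hydrogen beside the tert-butyl group. The new double bonds are drawn trans at C9-C5 and cis at C1-C7, and at C10-C6 the chlorine stands trans to C7.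

Counted from the reactant at its lowest located minimum; in this class one molecule passes through the saddle point; all at B3LYP-D3(BJ)/def2-SVP, geometries and harmonic frequencies too, as an ideal gas at 298.15 K and 1 atm.

The Gibbs free energy of activation is the electronic barrier plus the changes in zero-point energy and thermal enthalpy, plus the entropy term, which is minus the temperature times the change in entropy.

In electronic energy 18.1 kcal/mol, in free energy 17.0 kcal/mol: this reaction's correction comes to -1.1 kcal/mol.

In the 333 reactions counted for this class the median correction is -0.6 kcal/mol, four in five from -1.4 kcal/mol to 0.0 kcal/mol; here it lies inside that range.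

For a further reaction of the class: its electronic barrier less 0.6 kcal/mol, margin 0.8 kcal/mol: enough in at least four of five counted reactions.

Here: 18.1 kcal/mol less 0.6 kcal/mol leaves 17.5 kcal/mol, against 17.0 kcal/mol computed: 0.5 kcal/mol apart, inside the margin.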